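Let us start with what is drawn on the board, `C/[C:7](O)=[C:8](\N)[C:2](=[O:6])[OH:3]`. C7 carries a methyl group and a hydroxyl group and is double-bonded to C8. C8 carries the amino group and the carboxylic acid carbon C2. C2 in turn holds the carbonyl oxygen O6 and the hydroxyl oxygen O3. On the other side of the arrow stands `C[C:7](O)([OH:3])[C:8](N)=[C:2]=[O:6]`. There O3, still bearing its hydrogen, sits on C7, which now has two hydroxyl groups and the methyl group.

We read the changes off the two drawings. C7-O3 forms. C2-O3 breaks. C8-C7 drops to a single bond, and C2-C8 rises to a double bond. The whole hydroxyl group travels from the acid carbon to the carbon two positions along. At the saddle point the reacting atoms C2, O3, C7 and C8 form a ring of four atoms.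

Now we need an energy scale, and we fix the convention for it: barriers are counted from the minimum at the reactant end of the path; unless something else is named they are given in electronic energy, in the gas phase, at B3LYP-D3(BJ)/def2-SVP. The saddle point and the minima on both sides were optimised there, and every other level is a single point on those geometries.

What do we want to know? How high is the climb to this four-membered ring? How much does the number move when we keep the geometries and change the level? How does the product minimum sit against the reactant minimum at each level?

We take the barriers, one level after another. The calculation gives this: on the geometries optimised at B3LYP-D3(BJ)/def2-SVP, the saddle point's and those of the minima on both sides, the barrier in electronic energy above the minimum at the reactant end of the path in the gas phase comes to 61.5 kcal/mol at B3LYP-D3(BJ)/def2-SVP, 61.7 kcal/mol at B3LYP/def2-SVP, 62.3 kcal/mol at M06-2X/def2-TZVP and 58.8 kcal/mol at ωB97M-V/def2-TZVP.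

Next the reaction energies, in the same order. At the geometry's own level the calculation gives a reaction energy in electronic energy between the minima at the two ends of the path at B3LYP-D3(BJ)/def2-SVP in the gas phase that comes to 36.0 kcal/mol. Leaving the dispersion term out, we find a reaction energy in electronic energy between the minima at the two ends of the path at B3LYP/def2-SVP//B3LYP-D3(BJ)/def2-SVP in the gas phase that comes to 36.1 kcal/mol. Then we have a reaction energy in electronic energy between the minima at the two ends of the path at M06-2X/def2-TZVP//B3LYP-D3(BJ)/def2-SVP in the gas phase that comes to 30.8 kcal/mol. The fourth level yields a reaction energy in electronic energy between the minima at the two ends of the path at ωB97M-V/def2-TZVP//B3LYP-D3(BJ)/def2-SVP in the gas phase that comes to 30.9 kcal/mol.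

Finally we set each barrier against that of the geometry's own level. In electronic energy in the gas phase, the change from B3LYP-D3(BJ)/def2-SVP to B3LYP/def2-SVP//B3LYP-D3(BJ)/def2-SVP moves the barrier, counted from the minimum at the reactant end of the path, by 0.2 kcal/mol, which counts as about the same. In electronic energy in the gas phase, the change from B3LYP-D3(BJ)/def2-SVP to M06-2X/def2-TZVP//B3LYP-D3(BJ)/def2-SVP moves the barrier, counted from the minimum at the reactant end of the path, by 0.8 kcal/mol, which counts as about the same. In electronic energy in the gas phase, the change from B3LYP-D3(BJ)/def2-SVP to ωB97M-V/def2-TZVP//B3LYP-D3(BJ)/def2-SVP lowers the barrier, counted from the minimum at the reactant end of the path, by 2.7 kcal/mol.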